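In `C[SiH:1](C)[O:5]/[CH:2]=[CH:4]\[CH:6]=[N:7]\c1ccccc1F>>C[SiH:1](C)[N:7](c1ccccc1F)/[CH:6]=[CH:4]\[CH:2]=[O:5]`, the bond N7-Si1 has to be made and the bond O5-Si1 has to be broken. The step drawn here, read from left to right, is a 1,5-shift of a silyl group from oxygen to nitrogen.

The silicon atom Si1 carries two methyl groups and one hydrogen, and these three substituents stay on it in both structures. In the reactant, `C[SiH:1](C)[O:5]/[CH:2]=[CH:4]\[CH:6]=[N:7]\c1ccccc1F`, its fourth bond goes to O5. A chain of five atoms runs from O5 to N7: O5 is bonded to C2, C2 is double-bonded to C4, C4 is single-bonded to C6, and C6 is double-bonded to N7. C2, C4 and C6 each bear one hydrogen. The C4-C2 double bond is drawn with O5 and C6 on the same side. N7 bears C6 and an aryl group, a benzene ring with a fluorine on the carbon next to the one bonded to N7. This aryl group and C4 are drawn on opposite sides of the N7-C6 double bond. The aryl group itself is the same on both sides of the reaction, and none of its bonds changes.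

Inside the chain, four bonds change their order. C6-C4 rises to a double bond and C2-O5 rises to a double bond, while N7-C6 drops to a single bond and C4-C2 drops to a single bond.

What is new in the product, `C[SiH:1](C)[N:7](/[CH:6]=[CH:4]\[CH:2]=[O:5])c1ccccc1F`, stands at the two ends of the chain. N7 bears Si1 alongside C6 and the aryl group, and O5 is the oxygen of an aldehyde at C2, with no bond to silicon. The new C6-C4 double bond is drawn with N7 and C2 on the same side.

Both barriers count from the reactant at its lowest located minimum, at B3LYP-D3(BJ)/def2-SVP in the gas phase, with geometries and harmonic frequencies of that level; in this class one molecule passes through the saddle point. Added here is the change in zero-point energy, the energy that a molecule's vibrations keep even at absolute zero. 6.9 kcal/mol in electronic energy, 7.3 kcal/mol with zero-point energy: a correction of +0.4 kcal/mol. Four in five of 46 counted reactions of the class show a correction from +0.3 kcal/mol to +0.9 kcal/mol, median +0.5 kcal/mol. Adding 0.5 kcal/mol to the electronic barrier of each of these reactions gave the one with zero-point energy to within 0.4 kcal/mol in at least four cases in five: the margin to keep. Here: 7.4 kcal/mol by the sum, 7.3 kcal/mol by the calculation: 0.1 kcal/mol apart, inside the margin.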